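What happens to the bonds in `CC12C[C:4](=O)[CH:3]1[N:2]=[CH:5]C2>>CC12C[C:4](=O)[CH:5](C1)[N:2]=[CH:3]2`, and how high is the barrier of this step?

C5-C4 has to be made and C4-C3 has to be broken. Its class: steps of two public data sets, computed anew, in which bonds between the same elements form, break and change their order in the same pattern.

Start with the reactant on the left. It is a fused bicycle: two rings share one carbon-carbon bond, the bond from C3 to an unlabelled quaternary carbon that carries the methyl group. The four-membered ring is a cyclobutanone, made of C3, the carbonyl carbon C4, an unlabelled methylene and the quaternary carbon. The five-membered ring is a cyclic imine, made of C3, N2, C5, a second unlabelled methylene and the same quaternary carbon, with its double bond between N2 and C5. C3 bears one hydrogen and is bonded to C4, N2 and the quaternary carbon. C5 bears one hydrogen and is bonded to the methylene of the five-membered ring. C4 bears the carbonyl oxygen and is bonded to the methylene of the four-membered ring.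

In this step C4 leaves C3 and attaches at C5, on the far side of N2. C4 keeps its oxygen and its methylene, and C3 and C5 each keep their hydrogen. C3-N2 rises to a double bond, and C5-N2 drops to a single bond. At the saddle point the reacting atoms C3, N2, C5 and C4 form a ring of four atoms.

The product is a bridged bicycle. Its new ring has five members: C4, C5, both methylenes and the quaternary carbon. The four-membered ring is gone. C5 is now a bridgehead bearing C4, N2, a methylene and its hydrogen, and C3 is now the imine carbon.

Counted from the minimum at the reactant end of the path: electronic energies, gas phase, geometries from B3LYP-D3(BJ)/def2-SVP throughout. The barrier of this step: 55.5 kcal/mol at M06-2X/def2-TZVP; 56.9 kcal/mol at ωB97M-V/def2-TZVP; the move, +1.4 kcal/mol. Among the 135 steps of its class computed alike the median move is +0.7 kcal/mol; between -1.7 kcal/mol and +2.5 kcal/mol lie eight of ten: this step lies inside that span. What to allow for on a next step of this class computed alike: 2.4 kcal/mol around the barrier at M06-2X/def2-TZVP with the class's median added, as in eight of ten or more of these steps. This step's own sum, 56.2 kcal/mol, misses its barrier at ωB97M-V/def2-TZVP by 0.7 kcal/mol: within the allowance; taken as it is, the barrier at M06-2X/def2-TZVP misses that at ωB97M-V/def2-TZVP by 1.4 kcal/mol; this step is one of the 135 steps counted.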